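I start with what sits at the reacting atoms. The azide is `C[Si](C)(C)[N:4]=[N+:8]=[N-:6]`. A trimethylsilyl group sits on N4, at one end of the three-nitrogen chain. N8 stands in the middle. N6, at the other end, carries no substituent. The alkene is `C/[CH:9]=[CH:1]\CC#N`. C9 and C1 share the double bond. C9 bears a methyl group. C1 bears a cyanomethyl group, with a methylene between the double bond and the cyano group. The two substituents stand cis.

Each end of the chain must bond to one alkene carbon. That gives a fork, with two ways to pair the ends. I write path 1 as `C[Si](C)(C)[N:4]=[N+:8]=[N-:6].C/[CH:9]=[CH:1]\CC#N>>C[Si](C)(C)[N:4]1[N:8]=[N:6][C@H:1](CC#N)[C@@H:9]1C`. Here N4-C9 and N6-C1 form. I write path 2 as `C[Si](C)(C)[N:4]=[N+:8]=[N-:6].C/[CH:9]=[CH:1]\CC#N>>C[Si](C)(C)[N:4]1[N:8]=[N:6][C@@H:9](C)[C@H:1]1CC#N`. Here N4-C1 and N6-C9 form. Two bonds form on each path. Each product holds a five-membered ring of three nitrogens and two carbons. On both paths C9-C1 drops to a single bond. N4-N8 drops to a single bond as well.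

What would the structures lead one to expect? The forecaster reasoned that the silyl group on N4 would be the decisive factor. The forecaster expected that the substituent on the carbon approaching N4 would be pressed against that group. The forecaster judged that the methyl group was the smaller of the two substituents. It reasoned that the nitrile of the cyanomethyl group could reach toward the silyl methyls. Path 1 should keep the cyanomethyl group beside the bare N6. Path 2 should force it next to the silylated nitrogen. The forecaster expected that this would raise the barrier of path 2. The forecaster expected that path 1 would have the lower barrier.

Unless something else is named, an energy here is an electronic energy at ωB97M-V/def2-TZVP on geometries from B3LYP-D3(BJ)/def2-SVP in the gas phase and a barrier is counted from the separated molecules. The blind forecast that path 1 would have the lower barrier does not hold: the barrier in electronic energy above the separated molecules at ωB97M-V/def2-TZVP//B3LYP-D3(BJ)/def2-SVP in the gas phase on path 2, 21.6 kcal/mol, and that on path 1, 21.6 kcal/mol, are about the same.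

Now I go to the saddle points. I take the two new bonds of path 1. N4-C9 at the transition state of path 1, 2.11 Å, and N6-C1, 2.09 Å, are about the same. I ask the same of path 2. N6-C9 at the transition state of path 2, 2.05 Å, is shorter than N4-C1, 2.12 Å. On each path the reacting atoms form a ring of five atoms at the transition state.

Back to the barriers. The barrier in electronic energy above the separated molecules at ωB97M-V/def2-TZVP//B3LYP-D3(BJ)/def2-SVP in the gas phase of path 1 and that of path 2 lie 0.0 kcal/mol apart, which counts as about the same. Path 1 and path 2 lie too close to name a winner.

Where do the two saddle points stand along their paths? The transition state of path 1 is early, while the transition state of path 2 is central.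

Now the charges. The charges are IAO charges and the bond orders are of Wiberg's kind, in the IAO basis, at B3LYP-D3(BJ)/def2-SVP. The two paths are about the same in the charge on N4 and the charge on N6, all at the transition state. I move to the alkene carbons. The calculation has a charge of -0.09 e on C9 at the transition state of path 1, next to a charge of -0.15 e on C1. The other saddle point carries a charge of -0.11 e on C1 at the transition state of path 2, next to a charge of -0.12 e on C9.

Then the products. The reaction energy in electronic energy between the separate, relaxed molecules of the two sides at ωB97M-V/def2-TZVP//B3LYP-D3(BJ)/def2-SVP in the gas phase on path 2, -26.2 kcal/mol, and that on path 1, -26.4 kcal/mol, are about the same.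

I make one last check on the barriers. The barrier in electronic energy above the separated molecules at B3LYP-D3(BJ)/def2-SVP in the gas phase on path 2, 14.8 kcal/mol, and that on path 1, 14.9 kcal/mol, are about the same.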